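How high is the barrier of this step, and how much does that number differ from one level of theory to the next?

Good question, and we can take it slowly, beginning with the drawing: `O=[N+]([O-])c1cccc([C:1]#[CH:6])c1.C[S:7][OH:9]>>C[S@@:7]([C:1](c1cccc([N+](=O)[O-])c1)=[CH2:6])=[O:9]`. Two molecules stand on the left. In the alkyne, C1 and C6 share the triple bond; C1 carries a benzene ring with a nitro group at the meta position, and C6 is the chain end with its own hydrogen. In the other molecule, S7 carries a methyl group and O9, and O9 carries H9. The nitro group and the methyl group keep all their bonds as drawn.

Now compare this with the right-hand side. There S7 is bonded to C1, the former H9 is on C6, and O9 has lost H9. Three bonds are therefore the ones to watch: C1-S7 forms, C6-H9 forms and O9-H9 breaks. C6-C1 is drawn triple on the left and double on the right, and S7-O9 goes from single to double. In the product, C6 carries two hydrogens, while C1 carries the ring, S7 and C6.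

The step drawn here, read from left to right, is a syn addition of a sulfenic acid to an alkyne over five centres, giving the vinyl sulfoxide.

The saddle point of this step and the minima on both sides were optimised at B3LYP-D3(BJ)/def2-SVP, and every other level here is a single point on those structures. That leaves three questions. How high is the saddle point at each level? What is the energy of the whole step at each level? By how much does each single point differ from the geometry's own level?

Before any number comes the convention: barriers are counted from the separated molecules; unless something else is named they are given in electronic energy, in the gas phase, at B3LYP-D3(BJ)/def2-SVP. The calculation assigns this step a 6.2 kcal/mol barrier in electronic energy above the separated molecules at B3LYP-D3(BJ)/def2-SVP in the gas phase. Now for the single points on those structures. The first of them has a 12.3 kcal/mol barrier in electronic energy above the separated molecules at ωB97M-V/def2-TZVP//B3LYP-D3(BJ)/def2-SVP in the gas phase. Holding the basis set and taking another functional, we come to a 12.4 kcal/mol barrier in electronic energy above the separated molecules at ωB97X-D/def2-TZVP//B3LYP-D3(BJ)/def2-SVP in the gas phase. Holding that functional and taking another basis set, we come to a 15.0 kcal/mol barrier in electronic energy above the separated molecules at ωB97X-D/6-311+G(d,p)//B3LYP-D3(BJ)/def2-SVP in the gas phase.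

Now the energy of the whole step, with the levels in the same order. We begin with a -26.8 kcal/mol reaction energy in electronic energy between the separate, relaxed molecules of the two sides at B3LYP-D3(BJ)/def2-SVP in the gas phase. The first single point has a -31.4 kcal/mol reaction energy in electronic energy between the separate, relaxed molecules of the two sides at ωB97M-V/def2-TZVP//B3LYP-D3(BJ)/def2-SVP in the gas phase. The second has a -32.6 kcal/mol reaction energy in electronic energy between the separate, relaxed molecules of the two sides at ωB97X-D/def2-TZVP//B3LYP-D3(BJ)/def2-SVP in the gas phase. The third has a -24.2 kcal/mol reaction energy in electronic energy between the separate, relaxed molecules of the two sides at ωB97X-D/6-311+G(d,p)//B3LYP-D3(BJ)/def2-SVP in the gas phase.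

Finally, put each single point beside the geometry's own level, once again in that order. Going from B3LYP-D3(BJ)/def2-SVP to ωB97M-V/def2-TZVP//B3LYP-D3(BJ)/def2-SVP, in electronic energy in the gas phase, raises the barrier, counted from the separated molecules, by 6.1 kcal/mol. For the second single point, going from B3LYP-D3(BJ)/def2-SVP to ωB97X-D/def2-TZVP//B3LYP-D3(BJ)/def2-SVP, in electronic energy in the gas phase, raises the barrier, counted from the separated molecules, by 6.2 kcal/mol. For the third, going from B3LYP-D3(BJ)/def2-SVP to ωB97X-D/6-311+G(d,p)//B3LYP-D3(BJ)/def2-SVP, in electronic energy in the gas phase, raises the barrier, counted from the separated molecules, by 8.8 kcal/mol.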